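The groups on the reacting atoms can be read from the drawing: `COC(=O)[N:4]=[N+:8]=[N-:7].COC(=O)C[C:9]#[CH:2]>>COC(=O)C[c:9]1[n:4](C(=O)OC)[n:8][n:7][cH:2]1`.

As drawn, from left to right, this step is a 1,3-dipolar cycloaddition of an azide to an alkyne.

What does the azide carry? Its nitrogen chain runs N4, N8, N7. N4 bears a methoxycarbonyl group, attached through the carbonyl carbon, N8 carries the formal positive charge, and N7, the end atom, carries the formal negative charge.

What does the alkyne carry? C2 is the terminal carbon and bears one hydrogen. C9 bears a methylene group, and that methylene group carries a methyl ester group.

Which bonds change? Two bonds form. N4-C9 forms between the nitrogen with the methoxycarbonyl group and the alkyne carbon with the methylene group. N7-C2 forms between the end nitrogen and the terminal carbon.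

What does the product look like? `COC(=O)C[c:9]1[cH:2][n:7][n:8][n:4]1C(=O)OC` has a five-membered ring of three nitrogens and two carbons. C9-C2, a triple bond in the alkyne, is a ring bond here, and N8-N7 is one as well. The two ring atoms with substituents, N4 and C9, are neighbours.

No structure was relaxed in a solvent model: each such model acts on the gas-phase geometries as they are; each barrier stands above the separated molecules; the barriers told here are electronic energies, all at B3LYP-D3(BJ)/def2-SVP.

The barrier of this step is 10.2 kcal/mol in the gas phase, 12.2 kcal/mol in a conductor-like polarizable continuum model of toluene; that makes a shift of +2.0 kcal/mol.

Across the 486 steps counted in this class, this change of medium moves the barrier by +1.1 kcal/mol in the median; +0.6 kcal/mol to +1.7 kcal/mol covers eight of ten steps; this step belongs to those counted and lies above that span.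

Should a further step of the class come up, the class's rule gives that step's barrier in the conductor-like model of toluene as the one in the gas phase plus 1.1 kcal/mol, in most cases within 0.6 kcal/mol (so far does the span reach from its median); that margin is on the change of medium alone; with 0.6 kcal/mol of margin on 1.1 kcal/mol, eight cases of ten share the sign of the shift, while its size runs from +0.6 kcal/mol to +1.7 kcal/mol.

Worked through for this step, 10.2 kcal/mol plus 1.1 kcal/mol equals 11.3 kcal/mol; computed in the conductor-like model of toluene, the barrier is 12.2 kcal/mol, and that leaves 0.9 kcal/mol, outside the margin; the barrier in the gas phase, left as it is, lies 2.0 kcal/mol from the value computed in the conductor-like model of toluene.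

How often such an estimate holds was counted on some computed cases of the class; for further cases it may hold less often.

This step's gas-phase barrier is better taken from ωB97M-V/def2-TZVP, which on the same geometries gives 17.6 kcal/mol.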